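When I read "the barrier" of this step, which number is it, if one saddle point can be quoted in several ways?

Look at the bonds that have to be made and broken in `CC/[C:1]([CH-:5][N+:4](C)=[CH2:7])=[C:8](\C)[CH3:3]>>CC/[C:1](=[CH:5]/[N:4](C)[CH3:7])[C:8](C)=[CH2:3]`: H3-C3 breaks and H3-C7 forms. C3 is a methyl carbon on C8, and C7 is the methylene end on N4. The atoms C3, C8, C1, C5, N4 and C7 make a chain of six, and H3 passes from one end of that chain to the other. The atoms between have to answer to this. On the left, N4 bears a positive formal charge and C5 a negative one; on the right both charges are gone. N4-C7 drops to a single bond, C3-C8 rises to a double bond, C1-C5 rises to a double bond, and C8-C1 drops to a single bond. The step drawn here, read from left to right, is a [1,6] shift of hydrogen from a methyl group, cis to the dipole on the far carbon of the vinyl group, to the methylene end of a vinyl azomethine ylide, giving an N-methyl-1-aminodiene.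

So far that is the drawing alone, and it leaves four things open. How high does the saddle point stand? From which starting point is that height counted? Does the number stay put when the level of theory changes? And where does the step end?

Energies need a convention, so let us fix one. Unless something else is named, an energy here is an electronic energy at ωB97M-V/def2-TZVP on geometries from B3LYP-D3(BJ)/def2-SVP in the gas phase and a barrier is counted from the reactant at its lowest located minimum. With that convention in place, the step has a 7.5 kcal/mol barrier above the reactant at its lowest located minimum, in electronic energy at ωB97M-V/def2-TZVP//B3LYP-D3(BJ)/def2-SVP in the gas phase.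

Now the starting point. The left side of the drawing is one molecule, so there are no separated partners to count from. The path has a minimum at its own reactant end, though, and that is a starting point in its own right. From that point the climb comes out as a 7.5 kcal/mol barrier above the minimum at the reactant end of the path, in electronic energy at ωB97M-V/def2-TZVP//B3LYP-D3(BJ)/def2-SVP in the gas phase.

Next, the level of theory. Here the structures stay untouched, and the method that evaluates their energy is what we swap. With the saddle point and the minima on both sides kept as optimised at B3LYP-D3(BJ)/def2-SVP, the barrier in electronic energy above the reactant at its lowest located minimum in the gas phase comes to 4.1 kcal/mol at B3LYP-D3(BJ)/def2-SVP, 4.4 kcal/mol at B3LYP/6-31G(d), 6.4 kcal/mol at B3LYP-D3(BJ)/def2-TZVP, 5.2 kcal/mol at M06-2X/6-31G(d) and 7.5 kcal/mol at ωB97M-V/def2-TZVP. It helps to read these values against the level that produced the geometries, taking them one at a time. For the first comparison, going from B3LYP-D3(BJ)/def2-SVP to B3LYP/6-31G(d)//B3LYP-D3(BJ)/def2-SVP, in electronic energy in the gas phase, moves the barrier, counted from the reactant at its lowest located minimum, by 0.3 kcal/mol: the two values count as about the same. For the second, going from B3LYP-D3(BJ)/def2-SVP to B3LYP-D3(BJ)/def2-TZVP//B3LYP-D3(BJ)/def2-SVP, in electronic energy in the gas phase, raises the barrier, counted from the reactant at its lowest located minimum, by 2.3 kcal/mol. For the third, going from B3LYP-D3(BJ)/def2-SVP to M06-2X/6-31G(d)//B3LYP-D3(BJ)/def2-SVP, in electronic energy in the gas phase, raises the barrier, counted from the reactant at its lowest located minimum, by 1.1 kcal/mol.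

That leaves the question of where the step leads. The right side of the drawing is `[CH2:3]=[C:8](C)/[C:1](=[CH:5]\[N:4](C)[CH3:7])CC`, with double bonds at C3-C8 and C1-C5, and neutral throughout. The path has a -24.6 kcal/mol reaction energy between the minima at the two ends of the path, in electronic energy at ωB97M-V/def2-TZVP//B3LYP-D3(BJ)/def2-SVP in the gas phase. The same path shows a -21.4 kcal/mol reaction energy between the minima at the two ends of the path, in electronic energy at B3LYP-D3(BJ)/def2-SVP in the gas phase.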